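`c1coc(-c2ccc[c:9]([N:7]=[N+:3]=[N-:2])[n:8]2)c1`

Two groups sit on the pyridine ring of this molecule, an azide group on C9 and a furan ring on the other carbon next to the ring nitrogen N8: `c1coc(-c2ccc[c:9]([N:7]=[N+:3]=[N-:2])[n:8]2)c1>>c1coc(-c2ccc[c:9]3[n:7][n:3][n:2][n:8]23)c1`. The step drawn here, read from left to right, is an azide-tetrazole ring closure.

Start with the reactant, `[N-:2]=[N+:3]=[N:7][c:9]1cccc(-c2ccco2)[n:8]1`. The ring nitrogen N8 has two ring carbons as neighbours, C9 and the carbon that carries the furan. The three remaining carbons of the pyridine ring each bear a hydrogen. The furan is joined by a single bond through the carbon next to its oxygen, and none of its atoms is labelled as reacting. The azide group is a chain of three nitrogens: N7 is bonded to C9, N3 stands in the middle with a formal positive charge, and N2 at the free end has a formal negative charge. Counting from N8 through C9, N7 and N3 to N2 gives five atoms, so a bond between the two ends of that run closes a ring.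

That bond, N8-N2, is the one new bond of the step, and no bond breaks. C9-N7, a single bond in the azide, gains double-bond character. The product, `c1coc(-c2ccc[c:9]3[n:7][n:3][n:2][n:8]23)c1`, carries a new five-membered ring of C9, N7, N3, N2 and N8, which shares C9 and N8 with the six-membered ring. N8 now bears three ring bonds, to C9, to N2 and to the carbon that carries the furan, and the formal charges of the azide are gone.

Geometries from B3LYP-D3(BJ)/def2-SVP; on them electronic energies in the gas phase, barriers from the reactant at its lowest located minimum. The barrier of this step: 21.1 kcal/mol at B3LYP/def2-SVP; 20.1 kcal/mol at B3LYP-D3(BJ)/def2-SVP; the move, -1.0 kcal/mol. Among the 355 steps of its class computed alike the median move is -0.6 kcal/mol; between -1.0 kcal/mol and -0.5 kcal/mol lie eight of ten: this step lies at the lower edge of that span. A next step of this class computed alike: its barrier at B3LYP/def2-SVP plus the class's median, give or take 0.4 kcal/mol, is what to expect at B3LYP-D3(BJ)/def2-SVP: it held in eight of ten or more of these steps. Held against this step: the sum, 20.5 kcal/mol, lies 0.4 kcal/mol from the barrier at B3LYP-D3(BJ)/def2-SVP, 20.1 kcal/mol: inside the allowance.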